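Student: How high is the barrier for `COC(=O)[C:9]1=[CH:6][C@H:1]2[C@@H](Br)[C@@H](C)[C@@H:7]1[O:4][C:2]2=O>>COC(=O)[C:9]1=[CH:7][C@H](C)[C@H](Br)[CH:1]=[CH:6]1.O=[C:2]=[O:4]`, and what does the transition state look like?

Tutor: The forecaster pictured the carbon dioxide unit leaving the bicycle in one movement. Let us go through the structures slowly, with that picture in mind.

In the reactant, C1 and C7 are the two bridgeheads. One bridge runs through C2 and O4, and C2 also carries the carbonyl oxygen. A second bridge runs through C6 and C9, which share a double bond, and C9 carries the ester group. The third bridge runs through the carbon bearing the bromine and the carbon bearing the methyl group. Two bonds break, C1-C2 and C7-O4. Around them the drawing rearranges: C1-C6 rises to a double bond, C9-C7 rises to a double bond, and C6-C9 drops to a single bond. O4-C2 rises to a double bond in the departing carbon dioxide. The bromine and the methyl group stay on their carbons, and the ester group stays on C9.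

The step drawn here, read from left to right, is a retro-Diels-Alder loss of carbon dioxide from the bicyclic adduct of a 2-pyrone and an alkene.

Now the reasoning from the structures alone. The forecaster reasoned that the carbon-oxygen bond should stretch more readily, since it judged that bond weaker and more polarized than the carbon-carbon bond. It argued that the attachment of O4 to a carbonyl carbon should help in the same direction. The forecaster reasoned that the ester group on C9 should discourage positive character at the neighbouring C7. It concluded that these two influences should partly offset each other, and that both bonds should break to a similar fractional extent. Both lengths would then be close to each other at the top, with C7-O4 a little shorter than C1-C2 because it would begin shorter. The forecaster argued that two sigma bonds must be partly broken before the stability of carbon dioxide could be felt. It judged that this cost would fix the height of the barrier. The transition state was expected to be central.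

Now to the calculation, one bond at a time. The structure at the top has a single imaginary frequency of 525i cm-1. Begin with the carbon-carbon bond. The optimised reactant has a C1-C2 distance of 1.54 Å at the reactant end of the path, and the saddle point has a C1-C2 distance of 1.83 Å at the transition state. The forecast of 2.20 Å for C1-C2 was 0.37 Å too long.

Turn to the carbon-oxygen bond. Here the reactant has a C7-O4 distance of 1.45 Å at the reactant end of the path, and the saddle point has a C7-O4 distance of 2.15 Å at the transition state. The forecast of 2.05 Å for C7-O4 was 0.10 Å too short, which counts as a hit.

Lengths tell only part of it, so look at the bonding as well. For the bonds themselves, bond orders are Wiberg bond orders in the IAO basis and charges are IAO charges, at B3LYP-D3(BJ)/def2-SVP. The bond order of C1-C2 at the transition state, 0.54, is larger than that of C7-O4, 0.28. Around the ring, the saddle point has a C1-C6 bond order of 1.29 at the transition state, a C9-C7 bond order of 1.37 and a C6-C9 bond order of 1.39. The departing unit has an O4-C2 bond order of 1.52.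

How far has each breaking bond come by the top? C1-C2 has made 41% of its change in bond order, and C7-O4 has made 69% of its change in bond order. The two bonds have thus broken less evenly than the forecaster expected. Averaged over the pair, the two breaking bonds have made 55% of their change in bond order on average. The blind forecast that the transition state would be central holds: the saddle point is central. In the motion across the saddle, C1-C2 makes up 65% of the stretching of the two breaking bonds in the imaginary mode, and C7-O4 makes up 35% of the stretching of the two breaking bonds in the imaginary mode. At the transition state, C7-O4 is further along than C1-C2.

That leaves the energy, which is the other half of your question. What follows is electronic energy at ωB97X-D/def2-TZVP on geometries from B3LYP-D3(BJ)/def2-SVP in the gas phase wherever nothing else is named, with each barrier counted from the minimum at the reactant end of the path. The overall step comes with a -11.7 kcal/mol reaction energy in electronic energy between the minima at the two ends of the path at ωB97X-D/def2-TZVP//B3LYP-D3(BJ)/def2-SVP in the gas phase.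

Next, the surrounding medium. Going from the gas phase to a conductor-like polarizable continuum model of acetonitrile at B3LYP-D3(BJ)/def2-SVP, in electronic energy, lowers the barrier, counted from the reactant at its lowest located minimum, by 1.3 kcal/mol. Going from the gas phase to a conductor-like polarizable continuum model of toluene at B3LYP-D3(BJ)/def2-SVP, in electronic energy, moves the barrier, counted from the reactant at its lowest located minimum, by 0.7 kcal/mol, which counts as about the same.

Finally, the height of the barrier itself. With the saddle point and the minima on both sides kept as optimised at B3LYP-D3(BJ)/def2-SVP, the barrier in electronic energy above the minimum at the reactant end of the path in the gas phase comes to 31.9 kcal/mol at B3LYP-D3(BJ)/def2-SVP, 28.9 kcal/mol at B3LYP-D3(BJ)/def2-TZVP, 40.6 kcal/mol at M06-2X/6-31G(d), 35.2 kcal/mol at PBE0-D3(BJ)/def2-TZVP and 36.8 kcal/mol at ωB97X-D/def2-TZVP. The blind forecast of 32.0 kcal/mol for the barrier in electronic energy above the minimum at the reactant end of the path at ωB97X-D/def2-TZVP//B3LYP-D3(BJ)/def2-SVP in the gas phase was 4.8 kcal/mol too low.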